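Student: For `CO[C@H:5]([CH2:8][CH:9]=[CH2:3])[C:6](OC)=[CH2:4]>>CO/[CH:5]=[C:6](/OC)[CH2:4][CH2:3][CH:9]=[CH2:8]`, how high is the barrier, and how far does that number differ from one level of theory to the next?

Tutor: Let us begin with the bonds. One bond forms, C3-C4, and one breaks, C8-C5. Now look at those atoms in the reactant. C3 is the methylene end of the double bond to C9, and C4 is the methylene end of the double bond to C6. C8 is the methylene carbon joining C9 to C5, and C5 is bonded to C6, so the chain runs C3, C9, C8, C5, C6, C4. The new bond joins the two ends of that chain and the break falls at its centre, so the double bonds have to move. C3-C9 drops to a single bond, and C6-C4 drops to a single bond. C9-C8 rises to a double bond, and C5-C6 rises to a double bond. C5 and C6 each carry a methoxy group, and each keeps it in the product.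

The step drawn here, read from left to right, is a Cope rearrangement.

All of that can be read by eye, but a barrier cannot. The saddle point and the minima on both sides were optimised at B3LYP-D3(BJ)/def2-SVP, and every other level is a single point on those geometries. At the saddle point the reacting atoms form a ring of six atoms, in a boat shape. Three questions are open. How high does the saddle point stand above the reactant at each level? What energy separates reactant and product at each level? And how large is the shift in the barrier when each single-point level is set against the level of the geometry?

For what comes next, the setting, unless another is named: electronic energy, B3LYP-D3(BJ)/def2-SVP, the gas phase, with a barrier measured from the reactant at its lowest located minimum. With the saddle point and the minima on both sides kept as optimised at B3LYP-D3(BJ)/def2-SVP, the barrier in electronic energy above the reactant at its lowest located minimum in the gas phase comes to 41.2 kcal/mol at B3LYP-D3(BJ)/def2-SVP, 48.7 kcal/mol at ωB97M-V/def2-TZVP and 48.4 kcal/mol at ωB97X-D/def2-TZVP.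

Now the step from reactant to product. At the level of the geometry, the calculation arrives at a 2.6 kcal/mol reaction energy at B3LYP-D3(BJ)/def2-SVP in the gas phase, in electronic energy, between the reactant and the product, each at its lowest located minimum. The first of the single-point levels brings a 3.9 kcal/mol reaction energy at ωB97M-V/def2-TZVP//B3LYP-D3(BJ)/def2-SVP in the gas phase, in electronic energy, between the reactant and the product, each at its lowest located minimum. The second of them brings a 3.0 kcal/mol reaction energy at ωB97X-D/def2-TZVP//B3LYP-D3(BJ)/def2-SVP in the gas phase, in electronic energy, between the reactant and the product, each at its lowest located minimum.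

That leaves the shifts in the barrier, taken in the same order of levels. Set against B3LYP-D3(BJ)/def2-SVP, ωB97M-V/def2-TZVP//B3LYP-D3(BJ)/def2-SVP raises the barrier, counted from the reactant at its lowest located minimum, by 7.5 kcal/mol; both barriers are in electronic energy in the gas phase. For the remaining level, set against B3LYP-D3(BJ)/def2-SVP, ωB97X-D/def2-TZVP//B3LYP-D3(BJ)/def2-SVP raises the barrier, counted from the reactant at its lowest located minimum, by 7.2 kcal/mol; both barriers are in electronic energy in the gas phase.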